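Let us put the reactant on the board as it stands at its own end of the path, with every bond still as drawn: `[H]/[O+:2]=[C-:7]\[CH2:8][C:1](=O)OO`. Reading along the chain, O2 carries a hydrogen and a formal positive charge and is drawn with a double bond to C7. C7 carries the formal negative charge and is bonded to the methylene carbon C8. C8 in turn holds C1, the carbonyl carbon of the peroxy acid group.

Now the product, `O=[C:1](OO)[C:7]([OH:2])=[CH2:8]`. Here C1 sits on C7, O2 is a plain hydroxyl group on C7, and C8 has become a terminal methylene end. So the peroxy acid group moves from one carbon to its neighbour. C1-C7 forms. C1-C8 breaks. On the drawing, C7-O2 drops to a single bond and C7-C8 rises to a double bond. The three reacting carbons, C1, C7 and C8, make up a ring of three atoms at the transition state.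

What do we want to know? How high is the climb? Where on the path does the transition state lie? And how do the new bond and the old bond of C1 stand relative to each other on the way?

We need two conventions on the board, and then we can walk. For the energies, barriers are counted from the minimum at the reactant end of the path; unless something else is named they are given in electronic energy, in the gas phase, at B3LYP-D3(BJ)/def2-SVP. For the bonding, bond orders are Wiberg bond orders in the IAO basis and charges are IAO charges.

We start near the beginning of the stretch and look at the migrating carbon, asking how long its two contacts are. In the calculation, 3% into the stretch of the path in which the bonds change, the electronic energy at B3LYP-D3(BJ)/def2-SVP in the gas phase stands at 12.3 kcal/mol above the minimum at the reactant end of the path; C1-C7 is 2.11 Å long (bond order 0.10), C1-C8 is 1.53 Å long (0.90).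

Next we ask for the top of the path. For its position, the transition state lies at 39% of the stretch of the path in which the bonds change. By the computed bond changes, judged by how far the bond changes have come, the transition state is central. Which of the two bonds of C1 has come further there? The computed bond orders say that C1-C7 is further along than C1-C8 at the transition state. For the course as a whole, along the path the bonds change in one stage.

Now the height. The path's own top gives a barrier of 25.7 kcal/mol in electronic energy above the minimum at the reactant end of the path at B3LYP-D3(BJ)/def2-SVP in the gas phase. With the energy taken again on the same geometries, we get a barrier of 27.4 kcal/mol in electronic energy above the minimum at the reactant end of the path at ωB97M-V/def2-TZVP//B3LYP-D3(BJ)/def2-SVP in the gas phase.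

We can also mark where each bond of C1 passes its midpoint. On the forming side, C1-C7 reaches half of its change at 37% of the stretch of the path in which the bonds change. On the breaking side, C1-C8 reaches half of its change at 50% of that stretch.

That second mark is a good place to stop and look at the three-membered arrangement once more, on the product side of the top. We keep our eyes on the same two distances from C1, one to C7 and one to C8, and on the energy that goes with them. At that place, 50% into the stretch of the path in which the bonds change, the electronic energy at B3LYP-D3(BJ)/def2-SVP in the gas phase stands at 23.6 kcal/mol above the minimum at the reactant end of the path; C1-C7 is 1.66 Å long (bond order 0.71), C1-C8 is 1.76 Å long (0.50).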